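I begin with what is drawn. One partner is `C/[CH:5]=[N+:8](/C)[O-:4]`. C5 carries a methyl group and a hydrogen. N8 carries a methyl group and O4, with the formal plus charge on N8 and the formal minus charge on O4. The other partner is `C[C:2]#[C:3]CC#N`. C2 and C3 share a triple bond. C2 carries a methyl group. C3 carries a cyanomethyl group, with a methylene between C3 and the cyano group.

I see a three-atom unit, C5, N8 and O4, with two ends. I see two alkyne carbons that can take those ends. That makes a five-membered ring with two new bonds, and the ring can close in two ways.

Take path 1: C5-C2 forms, O4-C3 forms, and the product is `C[C:2]1=[C:3](CC#N)[O:4][N:8](C)[C@@H:5]1C`. Take path 2: C5-C3 forms, O4-C2 forms, and the product is `C[C:2]1=[C:3](CC#N)[C@H:5](C)[N:8](C)[O:4]1`. In both products C5-N8 drops to a single bond and C2-C3 drops to a double bond. The atoms are the same on both paths. The fork is only a matter of which way round the alkyne sits.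

What would one expect from the structures alone? The forecaster reasoned that the cyano group would pull electron density through the methylene and out of C3. It reasoned that C3 would then be the electron-poorer alkyne carbon. The forecaster thought that O4 would be the more nucleophilic end of the dipole and should seek that carbon. The forecaster argued that the cyanomethyl group would be better placed at the bare oxygen end than beside C5 and its methyl. The forecaster expected that path 1 would have the lower barrier.

Energies are given in electronic energy at ωB97M-V/def2-TZVP//B3LYP-D3(BJ)/def2-SVP in the gas phase and a barrier is counted from the separated molecules, unless something else is named. The blind forecast that path 1 would have the lower barrier does not hold: the barrier in electronic energy above the separated molecules at ωB97M-V/def2-TZVP//B3LYP-D3(BJ)/def2-SVP in the gas phase on path 1, 13.8 kcal/mol, and that on path 2, 13.2 kcal/mol, are about the same.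

I take the gap next. The barrier in electronic energy above the separated molecules at ωB97M-V/def2-TZVP//B3LYP-D3(BJ)/def2-SVP in the gas phase of path 2 and that of path 1 lie 0.6 kcal/mol apart, which counts as about the same. Path 2 and path 1 lie too close to name a winner.

I leave the heights now and look inside the transition states. On each path the reacting atoms form a ring of five atoms. The bond orders are of Wiberg's kind, in the IAO basis and the charges are IAO charges, at B3LYP-D3(BJ)/def2-SVP. How far along is each path at that point? The transition state is early in both paths. What else do the two share? The two paths are about the same in the mean share of their change in bond order that the two forming bonds have made, the charge on C5, the charge on O4 and the synchronicity, all at the transition state.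

I go to C2 and C3 next. On path 1, C5 meets C2 and O4 meets C3. The calculation has a charge of -0.09 e on C2 at the transition state of path 1 and a charge of -0.01 e on C3. On path 2 the partners swap. Beside those charges I set a charge of -0.14 e on C3 at the transition state of path 2 and a charge of 0.03 e on C2.

Now the two products. The reaction energy in electronic energy between the separate, relaxed molecules of the two sides at ωB97M-V/def2-TZVP//B3LYP-D3(BJ)/def2-SVP in the gas phase on path 2, -51.5 kcal/mol, is lower than that on path 1, -49.2 kcal/mol.

One last look at the barriers. The barrier in electronic energy above the separated molecules at B3LYP-D3(BJ)/def2-SVP in the gas phase on path 1, 8.8 kcal/mol, and that on path 2, 8.1 kcal/mol, are about the same.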